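`C[Si](C)(C)O[c:5]1nc[cH:8][n:7][n:6]1.Br[C:2]#[CH:3]`

A trimethylsilyloxy group sits on C5 of the six-membered ring of `C[Si](C)(C)O[c:5]1nc[cH:8][n:7][n:6]1`, a ring of three carbons and three nitrogens, and a hydrogen sits on C8, the ring carbon across from C5. N6 lies next to C5 and N7 next to C8, and these two nitrogens are bonded to each other. The partner `[CH:3]#[C:2]Br` is a two-carbon alkyne with bromine on C2 and hydrogen on C3. The step as drawn is `C[Si](C)(C)O[c:5]1nc[cH:8][n:7][n:6]1.Br[C:2]#[CH:3]>>C[Si](C)(C)O[c:5]1nc[cH:8][cH:3][c:2]1Br.[N:7]#[N:6]`.

The step drawn here, read from left to right, is a Diels-Alder reaction of a triazine or pyridazine with an alkyne in which dinitrogen leaves in the same kinetic step. From the saddle point the path followed at this level leads down to the aromatic ring and dinitrogen and passes the bicyclic adduct's geometry without stopping at a minimum.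

The product side also holds two molecules. `C[Si](C)(C)O[c:5]1nc[cH:8][cH:3][c:2]1Br` is a pyridine, a six-membered ring with a single nitrogen, and `[N:7]#[N:6]` is dinitrogen, made up of N6 and N7. Two new carbon-carbon bonds appear: C5-C2 forms at the carbon with the silyloxy group, and C8-C3 forms at the carbon with the hydrogen. Two carbon-nitrogen bonds are gone: C5-N6 breaks and N7-C8 breaks. The two nitrogens are then cut off from the ring and stand as a triple-bonded pair. C2 and C3, the alkyne carbons, are neighbours in the new ring, where they take the places of N6 and N7, and their triple bond drops to an aromatic bond. In the pyridine the bromine on C2 stands next to the silyloxy group on C5, and the hydrogen on C3 stands next to the hydrogen on C8.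

The level is B3LYP-D3(BJ)/def2-SVP in the gas phase, for geometries and harmonic frequencies too; in this class two molecules become two others; both reaction energies are taken between the separate, relaxed molecules of the two sides, the reactant side's energy being taken off the product side's; free energies are for ideal gases at 298.15 K, each species at 1 atm. The electronic reaction energy of this step, -103.5 kcal/mol, becomes -101.5 kcal/mol in free energy: the correction amounts to +2.0 kcal/mol. By itself the entropy term is +1.1 kcal/mol: no molecule is gained or lost, so little free motion is traded for vibration or back; zero-point energy and thermal enthalpy make up the other +0.9 kcal/mol of the correction. Whatever the class, over 2,071 computed steps in which two molecules become two others, the largest with 23 non-hydrogen atoms, the corrections have their median at +1.9 kcal/mol; +0.1 kcal/mol to +3.7 kcal/mol holds four in five; a step of an unknown class can go by this: add 1.9 kcal/mol to its electronic reaction energy, give or take 1.8 kcal/mol. A step run backwards has the opposite correction, though, so that estimate holds only for steps like those counted. Narrowed to this class (156 counted steps) the median correction is +3.9 kcal/mol and four in five fall between +2.1 kcal/mol and +4.9 kcal/mol; this step lies under that range. For a further step of the class: add 3.9 kcal/mol to its electronic reaction energy to obtain the one in free energy; margin 1.8 kcal/mol (how far that range reaches from its median); a margin here is on the correction alone, not on the reaction energy's own accuracy. For this step the count of molecules alone leads to -101.6 kcal/mol, the calculation to -101.5 kcal/mol: a gap of 0.1 kcal/mol, inside the count's margin of 1.8 kcal/mol. The class's rule on this step: -103.5 kcal/mol plus 3.9 kcal/mol gives -99.6 kcal/mol, 1.9 kcal/mol from the computed -101.5 kcal/mol, outside the class's margin of 1.8 kcal/mol; on this step the rule by the count of molecules is the closer of the two.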